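`FC(F)(F)/[C:9]([CH:1]=[CH2:4])=[CH:5]\CCC/[CH:6]=[CH:8]/Cl`

The bonds to make are C4-C8 and C5-C6, in the reaction drawn as `FC(F)(F)/[C:9]([CH:1]=[CH2:4])=[CH:5]\CCC/[CH:6]=[CH:8]/Cl>>FC(F)(F)[C:9]1=[CH:1][CH2:4][C@H:8](Cl)[C@H:6]2CCC[C@H:5]12`

The step drawn here, read from left to right, is an intramolecular Diels-Alder reaction.

Nothing has to be broken outright. C4-C1 drops to a single bond, C9-C5 drops to a single bond, C8-C6 drops to a single bond, and C1-C9 rises to a double bond. Reading the drawing as a bench chemist, I see the trifluoromethyl group on C9, the chlorine on C8, and a chain of three methylene groups tying C5 to C6. The new six-membered ring holds C4, C1, C9, C5, C6 and C8, and the chain closes a five-membered ring through C5 and C6. Three carbons, C5, C6 and C8, are stereocentres in the product.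

The saddle point and the minima on both sides were optimised at B3LYP-D3(BJ)/def2-SVP in gas phase, and the ring fusion at the saddle point is trans. Every other level here is a single point on those optimised structures. I want to plan around a barrier, so I have three questions. How high is the barrier for this step? How much does that number depend on the level? What does each level say about the reaction energy?

In what comes, energies are given in electronic energy at B3LYP-D3(BJ)/def2-SVP in the gas phase and a barrier is counted from the reactant at its lowest located minimum, unless something else is named. The starting figure for this step is a barrier that comes to 21.7 kcal/mol above the reactant at its lowest located minimum, in electronic energy at B3LYP-D3(BJ)/def2-SVP in the gas phase. The first single point gives a barrier that comes to 23.1 kcal/mol above the reactant at its lowest located minimum, in electronic energy at B3LYP-D3(BJ)/def2-TZVP//B3LYP-D3(BJ)/def2-SVP in the gas phase. Next in line, the calculation has a barrier that comes to 25.1 kcal/mol above the reactant at its lowest located minimum, in electronic energy at M06-2X/def2-TZVP//B3LYP-D3(BJ)/def2-SVP in the gas phase. The third single point yields a barrier that comes to 19.9 kcal/mol above the reactant at its lowest located minimum, in electronic energy at PBE0-D3(BJ)/def2-TZVP//B3LYP-D3(BJ)/def2-SVP in the gas phase. The fourth comes out with a barrier that comes to 25.3 kcal/mol above the reactant at its lowest located minimum, in electronic energy at ωB97M-V/def2-TZVP//B3LYP-D3(BJ)/def2-SVP in the gas phase.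

Now the product end of the path, in the same order. The optimised structures start us with a -39.9 kcal/mol reaction energy between the reactant and the product, each at its lowest located minimum, in electronic energy at B3LYP-D3(BJ)/def2-SVP in the gas phase. The first single point has a -35.3 kcal/mol reaction energy between the reactant and the product, each at its lowest located minimum, in electronic energy at B3LYP-D3(BJ)/def2-TZVP//B3LYP-D3(BJ)/def2-SVP in the gas phase. The second shows a -41.4 kcal/mol reaction energy between the reactant and the product, each at its lowest located minimum, in electronic energy at M06-2X/def2-TZVP//B3LYP-D3(BJ)/def2-SVP in the gas phase. The third brings a -47.0 kcal/mol reaction energy between the reactant and the product, each at its lowest located minimum, in electronic energy at PBE0-D3(BJ)/def2-TZVP//B3LYP-D3(BJ)/def2-SVP in the gas phase. The fourth gives a -44.4 kcal/mol reaction energy between the reactant and the product, each at its lowest located minimum, in electronic energy at ωB97M-V/def2-TZVP//B3LYP-D3(BJ)/def2-SVP in the gas phase.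

Back to the barrier, with each single point held against the level where the structures were found. For the first of them, going from B3LYP-D3(BJ)/def2-SVP to B3LYP-D3(BJ)/def2-TZVP//B3LYP-D3(BJ)/def2-SVP, in electronic energy in the gas phase, raises the barrier, counted from the reactant at its lowest located minimum, by 1.4 kcal/mol. For the second, going from B3LYP-D3(BJ)/def2-SVP to M06-2X/def2-TZVP//B3LYP-D3(BJ)/def2-SVP, in electronic energy in the gas phase, raises the barrier, counted from the reactant at its lowest located minimum, by 3.4 kcal/mol. Turning to the third, going from B3LYP-D3(BJ)/def2-SVP to PBE0-D3(BJ)/def2-TZVP//B3LYP-D3(BJ)/def2-SVP, in electronic energy in the gas phase, lowers the barrier, counted from the reactant at its lowest located minimum, by 1.8 kcal/mol. And for the fourth, going from B3LYP-D3(BJ)/def2-SVP to ωB97M-V/def2-TZVP//B3LYP-D3(BJ)/def2-SVP, in electronic energy in the gas phase, raises the barrier, counted from the reactant at its lowest located minimum, by 3.6 kcal/mol.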